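What happens at the reacting atoms when this nitrone meets this alkene?

Begin with the ring of atoms in which the bonds change, and read it off the reaction as drawn: `C=CC[N+:3](=[CH2:6])[O-:5].COC(=O)O[CH:7]=[CH2:1]>>C=CC[N:3]1[CH2:6][C@@H:7](OC(=O)OC)[CH2:1][O:5]1`. As drawn, from left to right, this step is a 1,3-dipolar cycloaddition of a nitrone to an alkene. At the saddle point that ring holds the five reacting atoms N3, C6, C7, C1 and O5, and its shape is exo, with the methoxycarbonyloxy group as the reference group.

Take the molecules one at a time. The nitrone `C=CC[N+:3](=[CH2:6])[O-:5]` has N3 joined by a double bond to C6, a methylene end, and by a single bond to O5. N3 carries a positive formal charge, O5 a negative one, and an allyl group stands on N3. The alkene `[CH2:1]=[CH:7]OC(=O)OC` has a double bond between C7 and C1. C1 is a methylene end, while C7 bears one hydrogen and the methoxycarbonyloxy group, attached through its oxygen.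

Now the changes. The bond C6-C7 forms, and the bond O5-C1 forms. C6-N3 drops to a single bond, and C7-C1 drops to a single bond. In the product, `C=CC[N:3]1[CH2:6][C@@H:7](OC(=O)OC)[CH2:1][O:5]1`, these two new bonds close a ring that carries no formal charge, and C7 is a stereocentre as drawn.

B3LYP-D3(BJ)/def2-SVP for energies, geometries and harmonic frequencies alike, ideal gases at 298.15 K and 1 atm each; in this class two molecules meet at the saddle point, and barriers count from the separated molecules. The Gibbs free energy of activation is the electronic barrier plus the changes in zero-point energy and thermal enthalpy, plus the entropy term, which is minus the temperature times the change in entropy. A correction of +14.4 kcal/mol leads from this step's barrier of 8.4 kcal/mol in electronic energy to 22.8 kcal/mol in free energy. The entropy term alone comes to +13.6 kcal/mol: at the saddle point two molecules move as one unit, and free motion has turned into vibration. In the 318 steps counted for this class the median correction is +14.6 kcal/mol, four in five from +13.6 kcal/mol to +15.5 kcal/mol; this step's correction lies inside that range. For a further step of the class: its electronic barrier plus 14.6 kcal/mol, margin 1.0 kcal/mol: enough in at least four of five counted steps. Here: 23.0 kcal/mol by the sum, 22.8 kcal/mol by the calculation: 0.2 kcal/mol apart, inside the margin.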